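In `[CH2:4]=[S+:8][O-:2]` the methylene carbon C4 is double-bonded to a sulfur, S8, that bears a formal positive charge, and S8 carries an oxygen, O2, that bears a formal negative charge. C4 carries two hydrogens, and O2 carries no substituent, so C4 and O2 are the two ends of a chain of three heavy atoms. In `C[C:7]#[C:3]c1cc(F)cc(F)c1` the triple bond runs between C7 and C3: C7 carries a methyl group, and C3 carries a phenyl ring with two fluorine atoms, each meta to the ring carbon bound to C3. The two alkyne carbons differ in their substituents, so two orientations of the partners can be drawn. The one taken in this step is `[CH2:4]=[S+:8][O-:2].C[C:7]#[C:3]c1cc(F)cc(F)c1>>C[C:7]1=[C:3](c2cc(F)cc(F)c2)[O:2][S:8][CH2:4]1`. The methylene end C4 meets the methyl-bearing carbon C7, and the oxygen end O2 meets the aryl-bearing carbon C3. Two bonds form, C4-C7 and O2-C3, and both belong to this one step. The chain bridges the alkyne, and the reacting atoms form a ring of five atoms at the saddle point. The product `C[C:7]1=[C:3](c2cc(F)cc(F)c2)[O:2][S:8][CH2:4]1` is a neutral five-membered ring, read in sequence as C7, C3, O2, S8 and C4. C4-S8 drops to a single bond, which leaves C4 as a methylene group between S8 and C7. The triple bond C7-C3 becomes a double bond inside the ring, with the methyl group still on C7 and the aryl ring still on C3. The formal charges on S8 and O2 are gone from the drawing of the product, and S8-O2 is drawn as a single bond on both sides of the arrow. How high is the saddle point of this ring closure?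

Energies are electronic, at B3LYP-D3(BJ)/def2-SVP; the barrier is counted from the complex of the two partners; each number in a solvent rests on single points at the gas-phase geometries and is set against the gas phase; 0.5 kcal/mol or less counts as about the same. The calculation finds a barrier of 20.1 kcal/mol in the gas phase for this ring closure. The conductor-like model raises the barrier by 0.1 kcal/mol in acetonitrile and raises it by 0.1 kcal/mol in toluene: both count as about the same as in the gas phase. SMD lowers the barrier by 0.7 kcal/mol in acetonitrile and lowers it by 0.6 kcal/mol in toluene. Between the conductor-like model and SMD the barrier differs most for acetonitrile: by 0.8 kcal/mol, SMD's being the lower. Charges are IAO charges. The labelled atoms are the methylene carbon C4, the sulfur S8, the oxygen O2 and the alkyne carbons C7 and C3: C4-C7 and O2-C3 form, C4-S8 drops to a single bond, and C7-C3 becomes a double bond. At the transition state the labelled atoms bear 0.40 e less charge, signs aside, than at the reactant end of the path. Take 100 steps computed alike whose labelled atoms bear over 0.10 e less charge, signs aside, at the transition state: acetonitrile in the conductor-like model lowers the barrier in 31 of them, leaves it about the same in 35 and raises it in 34; this step is among the 35 with about the same barrier; in SMD acetonitrile lowers this step's barrier. On the same geometries the more reliable ωB97M-V/def2-TZVP gives this step a gas-phase barrier of 27.4 kcal/mol.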